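`O=[C:7]=[CH:5]F.CC(C)[CH:4]=[O:2]>>CC(C)[C@H:4]1[C@@H:5](F)[C:7](=O)[O:2]1`

`CC(C)[CH:5]=[C:7]=O.CC(C)[CH:4]=[O:2]>>CC(C)[C@@H:5]1[C:7](=O)[O:2][C@@H:4]1C(C)C`

Read from left to right, both reactions drawn here are of one class: each is a [2+2] cycloaddition of a ketene with a carbonyl compound to a beta-lactone.

Both reactions share one partner, the aldehyde in which C4 carries an isopropyl group and a hydrogen and is doubly bonded to O2, and both share the ketene unit, in which C7 stands between a doubly bonded oxygen and C5. In each reaction two bonds form: C5-C4 joins the terminal ketene carbon to the carbonyl carbon of the aldehyde, and C7-O2 joins the central ketene carbon to the carbonyl oxygen. C5-C7 drops to a single bond, and C4-O2 drops to a single bond. One group is changed. The fluoro member has a fluoro group and a hydrogen on C5 of the ketene; the isopropyl member has an isopropyl group and a hydrogen on that atom. The varied group thus stands directly on a reacting atom, one that gains the new bond C5-C4. The product of each member is a four-membered ring of O2, C7, C5 and C4, in which C7 bears the carbonyl oxygen and C4 bears its isopropyl group. On C5, the product of the fluoro member bears the fluoro group, and that of the isopropyl member bears a second isopropyl group.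

The level B3LYP-D3(BJ)/def2-SVP and the gas phase hold for every barrier here; two barriers that lie 1.0 kcal/mol or less apart count as too close to call; for either member a barrier is the height above the separated molecules; no structure is optimised anew for the other kind of energy: geometries and harmonic frequencies are those of B3LYP-D3(BJ)/def2-SVP; the free energies are for 298.15 K, each molecule taken as an ideal gas at 1 atm; two freely moving molecules have become one body at the saddle point, which trades translation and rotation for vibration, and the free energy counts this trade where the electronic energy does not.

In electronic energy, the fluoro member has a barrier of 12.6 kcal/mol and the isopropyl member one of 19.9 kcal/mol; between the two lies a gap of 7.3 kcal/mol, the fluoro member being the lower.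

The fluoro member comes to a barrier of 27.8 kcal/mol in free energy, the isopropyl member to one of 34.2 kcal/mol: the fluoro member has the lower one, by 6.4 kcal/mol.

Going from electronic energy to free energy, the barrier of the fluoro member moves by +15.2 kcal/mol, that of the isopropyl member by +14.3 kcal/mol; with its sign, as the isopropyl member's barrier less the fluoro member's, the gap reads +7.3 kcal/mol and then +6.4 kcal/mol: a move of 0.9 kcal/mol.

Across 461 counted pairs of 357 reactions in this class, a barrier's move has a median size of 14.1 kcal/mol, a gap's move one of 0.3 kcal/mol, and eight of ten gaps move by no more than 0.8 kcal/mol; among the 338 pairs with a called gap in electronic energy the order is the same in free energy for 325, the other way round for none and too close to call for 13; this pair is among those counted.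

Turning to a further pair of the class, carry the gap over from electronic energy to free energy unchanged and allow 0.8 kcal/mol, which covers eight cases of ten; a barrier by itself moves by 14.1 kcal/mol in the median, at least twice as far as a gap (0.3 kcal/mol); the 0.8 kcal/mol comes from the spread of the gaps' moves and holds nothing of the error of the harmonic treatment.

This pair's own move of the gap, 0.9 kcal/mol, lies beyond the 0.8 kcal/mol of eight in ten; the fluoro member has the lower barrier in electronic energy and in free energy alike: the order holds.

How often such an estimate holds was counted on some computed cases of the class; for further cases it may hold less often.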